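Look at the reaction as drawn, `CC(C)[N:5]=[N+:6]=[N-:3].CCN(C)[C:7]#[N:2]>>CCN(C)[c:7]1[n:5](C(C)C)[n:6][n:3][n:2]1`, and start with the bonds: N5-C7 and N3-N2 have to be made. What has to be broken? Nothing is drawn as cut apart. N5, N6 and N3 stay linked as a chain, and C7 stays joined to N2. The isopropyl group stays on N5, and the amino nitrogen with its ethyl and methyl groups stays on C7. The product carries a five-membered ring of four nitrogens and one carbon. As drawn, from left to right, this step is a 1,3-dipolar cycloaddition of an organic azide to a cyano group.

So how high is the barrier of this step? Is it one number at all, and what becomes of it when you choose another kind of energy or another method? You need a convention before you can answer, so for now take the setting, unless another is named: electronic energy, ωB97M-V/def2-TZVP//B3LYP-D3(BJ)/def2-SVP, the gas phase, with a barrier measured from the separated molecules. With that convention, the saddle point stands at a barrier that comes to 24.7 kcal/mol in electronic energy above the separated molecules at ωB97M-V/def2-TZVP//B3LYP-D3(BJ)/def2-SVP in the gas phase.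

Now walk through the kinds of energy. What happens with zero-point energy included? You arrive at a barrier that comes to 25.7 kcal/mol in electronic energy with zero-point energy above the separated molecules at ωB97M-V/def2-TZVP//B3LYP-D3(BJ)/def2-SVP in the gas phase. Go on to enthalpy, and you read a barrier that comes to 25.1 kcal/mol in enthalpy above the separated molecules at ωB97M-V/def2-TZVP//B3LYP-D3(BJ)/def2-SVP in the gas phase.

What is the free energy of activation? It is the height that enters the rate expression of transition-state theory, with thermal motion counted in at a given temperature. The calculation places this step at a barrier that comes to 38.6 kcal/mol in free energy (harmonic, 1 atm) above the separated molecules at ωB97M-V/def2-TZVP//B3LYP-D3(BJ)/def2-SVP in the gas phase. You can also read that move as a shift: at B3LYP-D3(BJ)/def2-SVP in the gas phase, free energy (harmonic, 1 atm) in place of electronic energy raises the barrier, counted from the separated molecules, by 13.9 kcal/mol. Now change the treatment of the low modes, and you have a barrier that comes to 39.4 kcal/mol in free energy (low modes after Grimme, 1 atm) above the separated molecules at ωB97M-V/def2-TZVP//B3LYP-D3(BJ)/def2-SVP in the gas phase. Go back to the harmonic modes and change the standard state, and you find a barrier that comes to 36.7 kcal/mol in free energy (harmonic, 1 M) above the separated molecules at ωB97M-V/def2-TZVP//B3LYP-D3(BJ)/def2-SVP in the gas phase. Change both, and you reach a barrier that comes to 37.5 kcal/mol in free energy (low modes after Grimme, 1 M) above the separated molecules at ωB97M-V/def2-TZVP//B3LYP-D3(BJ)/def2-SVP in the gas phase.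

What about the method? Hold the structures still and swap the functional and basis set: keeping the structures of the saddle point and of the minima on both sides as B3LYP-D3(BJ)/def2-SVP gave them, the barrier in electronic energy above the separated molecules in the gas phase is 20.3 kcal/mol at B3LYP-D3(BJ)/def2-SVP, 22.7 kcal/mol at M06-2X/6-31G(d), 27.9 kcal/mol at M06-2X/def2-TZVP, 23.6 kcal/mol at PBE0-D3(BJ)/def2-TZVP and 24.7 kcal/mol at ωB97M-V/def2-TZVP. Take the shifts one at a time. Set against B3LYP-D3(BJ)/def2-SVP, M06-2X/6-31G(d)//B3LYP-D3(BJ)/def2-SVP raises the barrier, counted from the separated molecules, by 2.4 kcal/mol; both barriers are in electronic energy in the gas phase. Next, set against B3LYP-D3(BJ)/def2-SVP, M06-2X/def2-TZVP//B3LYP-D3(BJ)/def2-SVP raises the barrier, counted from the separated molecules, by 7.6 kcal/mol; both barriers are in electronic energy in the gas phase. Then, set against B3LYP-D3(BJ)/def2-SVP, PBE0-D3(BJ)/def2-TZVP//B3LYP-D3(BJ)/def2-SVP raises the barrier, counted from the separated molecules, by 3.3 kcal/mol; both barriers are in electronic energy in the gas phase.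

Where does the step lead? The path ends with a reaction energy that comes to -27.6 kcal/mol in electronic energy between the minima at the two ends of the path at B3LYP-D3(BJ)/def2-SVP in the gas phase. The step also shows a reaction energy that comes to -31.5 kcal/mol in electronic energy between the minima at the two ends of the path at ωB97M-V/def2-TZVP//B3LYP-D3(BJ)/def2-SVP in the gas phase.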